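The forecaster had the two drawn structures, the list of bonds that change, and the name of the method and medium. It had no energy, no distance and no bond order from the calculation.

What do the structures say? The reactant `C[C:1](=[CH2:9])[CH:3]=[C:7](N)N` is an open chain of four carbons, C9, C1, C3 and C7. A methyl group stands on C1 and two amino groups stand on C7. In the product `C[C:1]1=[CH:3][C:7](N)(N)[CH2:9]1` the two chain ends are joined, so a ring of four atoms has closed. C7-C9 forms as the one new bond. C7-C3 drops to a single bond and C1-C9 drops to a single bond, while C1-C3 rises to a double bond.

How high should the climb be? The forecaster reasoned that closing a plain chain of this kind is already costly. It thought that the two amino groups stabilize the open reactant through their lone pairs, and that this stabilization should be gone once C7 is saturated. The barrier was therefore expected to go up somewhat. The forecaster argued that the amino groups should also ease the twisting at the C7 end, so that the increase would stay limited.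

Where should the saddle point lie? The forecaster judged that the closure would cost energy overall. It inferred that the transition state should be late, and that the chain ends would stand closer to each other there than in an unsubstituted case.

Now the calculation, beginning with geometry. For the new bond it gives a C7-C9 distance of 2.17 Å at the transition state, to be set beside a C7-C9 distance of 1.59 Å at the product end of the path. On this distance, the blind forecast of 2.05 Å for C7-C9 at the transition state came out 0.12 Å too short, which counts as a hit.

How far have the bonds come at that point? A convention is needed here: charges are IAO charges and bond orders are Wiberg bond orders in the IAO basis, at B3LYP-D3(BJ)/def2-SVP. The calculation gives C7-C9 with a bond order of 0.49 at the transition state and C7-C3 with a bond order of 1.13. The other two bonds of the ring appear as C1-C3 with a bond order of 1.63 and C1-C9 with a bond order of 1.25. For the new bond, C7-C9 has made 50% of its change in bond order. As for the course of the change, the path runs in one stage. On the position of the saddle point: the blind forecast that the transition state would be late does not hold: this is a central transition state.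

What remains is the energy. The convention is this: unless something else is named, an energy here is an electronic energy at M06-2X/def2-TZVP on geometries from B3LYP-D3(BJ)/def2-SVP in the gas phase, and a barrier is counted from the minimum at the reactant end of the path. Between the two ends the calculation gives a reaction energy in electronic energy between the minima at the two ends of the path at M06-2X/def2-TZVP//B3LYP-D3(BJ)/def2-SVP in the gas phase that comes to 15.5 kcal/mol. For the climb to the saddle point it gives a barrier in electronic energy above the minimum at the reactant end of the path at M06-2X/def2-TZVP//B3LYP-D3(BJ)/def2-SVP in the gas phase that comes to 46.1 kcal/mol. On the barrier, the blind forecast of 44.0 kcal/mol for the barrier in electronic energy above the minimum at the reactant end of the path at M06-2X/def2-TZVP//B3LYP-D3(BJ)/def2-SVP in the gas phase came out 2.1 kcal/mol too low.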